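`C[C@@H:2]1[CH:7]=[C:3](Cl)[CH2:9][C:5]1=[O:6]>>C/[CH:2]=[CH:7]/[C:3](Cl)=[CH2:9].[C-:5]#[O+:6]`

`C[C@H:2]1[CH:7]=[C:3](C=O)[CH2:9][C:5]1=[O:6]>>C/[CH:2]=[CH:7]/[C:3](C=O)=[CH2:9].[C-:5]#[O+:6]`

Read from left to right, both reactions drawn here are of one class: each is a cheletropic loss of carbon monoxide from a cyclic ketone to a diene.

The single change between the two structures is the group on C3: a chlorine atom in the chloro member, a formyl group in the formyl member. Each reactant is a five-membered cyclic ketone with one double bond in the ring and a methyl group on a ring carbon beside the carbonyl. Around the ring the atoms run C2, C7, C3, C9, C5; the methyl group stands on C2, the ring double bond is C7-C3, and the carbonyl is C5-O6. In both members, C2-C5 and C9-C5 break. C2-C7 and C3-C9 each rise to a double bond, C5-O6 rises to a triple bond, and C7-C3 drops to a single bond. C3 stands in neither breaking bond, but it is bonded to C9, so the varied group sits next to an atom that loses a bond. The products are carbon monoxide, from C5 and O6, and an open-chain diene that keeps the methyl group on C2 and the varied group on C3, with C9 as its methylene end.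

Both kinds of energy rest on the geometries computed at B3LYP-D3(BJ)/def2-SVP, and the harmonic frequencies are computed there too; the level B3LYP-D3(BJ)/def2-SVP and the gas phase apply to every barrier here; two barriers that lie 1.0 kcal/mol or less apart count as too close to call; a barrier means, for both members, the height above the reactant at its lowest located minimum; to get the zero-point-corrected energy, the harmonic vibrations' zero-point energy is added to the electronic energy.

In electronic energy one finds a barrier of 51.6 kcal/mol for the chloro member and of 49.6 kcal/mol for the formyl member; between the two lies a gap of 2.0 kcal/mol, the formyl member being the lower.

The chloro member comes to a barrier of 48.9 kcal/mol in the zero-point-corrected energy, the formyl member to one of 47.0 kcal/mol; between the two lies a gap of 1.9 kcal/mol, the formyl member being the lower.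

The barriers move by -2.7 kcal/mol for the chloro member and by -2.6 kcal/mol for the formyl member between electronic energy and the zero-point-corrected energy; taken as the formyl member's barrier less the chloro member's, the gap is -2.0 kcal/mol in electronic energy and -1.9 kcal/mol in the zero-point-corrected energy, a move of 0.1 kcal/mol.

Over 320 counted pairs, made of 264 reactions of this class, barriers move by 2.6 kcal/mol in the median, gaps by 0.1 kcal/mol, each taken without its sign; in eight of ten pairs the gap moves by 0.2 kcal/mol at most; the order that is called in electronic energy, in 131 pairs, stands in the zero-point-corrected energy in 125, is turned round in none and is too close to call in 6; this pair is one of those counted.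

When a further pair of the class is taken up, the gap in the zero-point-corrected energy is usually found within 0.2 kcal/mol of the gap in electronic energy; the barriers themselves move at least twice as far: 2.6 kcal/mol in the median against 0.1 kcal/mol; the 0.2 kcal/mol comes from the spread of the gaps' moves and says nothing of the error of the harmonic treatment.

With 0.1 kcal/mol, the move of this pair's gap lies within the allowance of 0.2 kcal/mol; the formyl member has the lower barrier in electronic energy and in the zero-point-corrected energy alike: the order holds.

How often such an estimate holds was counted on some computed cases of the class; for further cases it may hold less often.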